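`Cl[C:5]#[N+:2][O-:9].N#CC[N:3]=[CH2:8]`

A chlorine atom sits directly on C5 of the nitrile oxide, and that carbon is joined by a triple bond to N2, which carries O9 at the other end of the three-atom chain. N2 is drawn with a formal positive charge and O9 with a formal negative charge. In the imine, N3 bears a cyanomethyl group, a methylene unit that carries the cyano group. C8, at the other end of the double bond from N3, is a methylene end with two hydrogens. The reaction as drawn is `Cl[C:5]#[N+:2][O-:9].N#CC[N:3]=[CH2:8]>>N#CC[N:3]1[C:5](Cl)=[N:2][O:9][CH2:8]1`. The step drawn here, read from left to right, is a 1,3-dipolar cycloaddition of a nitrile oxide to an imine.

Two bonds form, and both of them join one molecule to the other. The carbon that holds the chlorine is linked to the imine nitrogen in the new bond C5-N3. The oxygen is linked to the methylene end of the imine in the new bond O9-C8. Each end of the chain C5, N2, O9 thus ends up on one end of the imine double bond. In the same step, C5-N2 drops from a triple to a double bond, and N3-C8 drops to a single bond. The bond O9-N2 is drawn single on both sides of the arrow. The formal charges on N2 and O9 are gone from the drawn product. What is new there is a five-membered ring holding two ring nitrogens and one ring oxygen. C5 now bears its chlorine and a double bond to N2 inside that ring, and N3 keeps the cyanomethyl group as a side chain.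

Geometries from B3LYP-D3(BJ)/def2-SVP; on them electronic energies in the gas phase, barriers from the separated molecules. Between M06-2X/def2-TZVP and ωB97M-V/def2-TZVP this step's barrier moves by -3.0 kcal/mol: from 12.8 kcal/mol to 9.8 kcal/mol. That move has a median of -2.6 kcal/mol in its class (50 steps computed alike) and runs from -3.4 kcal/mol to -1.6 kcal/mol in eight of ten: this step lies inside that span. In eight of ten or more of these steps the class's median, added to the barrier at M06-2X/def2-TZVP, gave the barrier at ωB97M-V/def2-TZVP to within 1.0 kcal/mol: on a next step of the class computed alike allow for that much. For this step too the sum came within the allowance: 10.2 kcal/mol, 0.4 kcal/mol from its barrier at ωB97M-V/def2-TZVP; taken as it is, the barrier at M06-2X/def2-TZVP misses that at ωB97M-V/def2-TZVP by 3.0 kcal/mol; this step is itself among the 50 steps counted.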